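Two bonds have to be made in `O=[C:7]=[CH:3]Cl.C1CC1[CH:4]=[O:5]>>O=[C:7]1[C@H:3](Cl)[C@H:4](C2CC2)[O:5]1`: C3-C4 forms and C7-O5 forms. No bond breaks outright. C3-C7 drops to a single bond, and C4-O5 drops to a single bond.

Where do these changes sit in the ketene? In `O=[C:7]=[CH:3]Cl` the carbon C7 stands between two double bonds, one to the unlabelled oxygen and one to C3. C3 carries the chlorine and a hydrogen. Of the two double bonds at C7, the one to C3 is the one that changes. The one to the unlabelled oxygen stays, and it is the carbonyl group of the product.

And in the aldehyde? In `C1CC1[CH:4]=[O:5]` the double bond lies between C4 and O5, and C4 bears a hydrogen and a cyclopropyl group. The cyclopropyl group is a three-membered carbon ring. None of its bonds stands among those that change.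

What do the new bonds make? Going round, C7 is joined to C3, C3 to C4, C4 to O5 and O5 to C7, so a ring closes. Each molecule gives two atoms to it: C3 and C7 come from the ketene, C4 and O5 from the aldehyde. The product `O=[C:7]1[O:5][C@@H:4](C2CC2)[C@H:3]1Cl` has a four-membered ring of three carbons and one oxygen, with the carbonyl carbon as a ring member. C3 keeps its chlorine and hydrogen, and C4 keeps its hydrogen and its cyclopropyl group. Both are stereocentres as drawn. Nothing leaves: every atom of the two molecules ends up in the product, so the step is an addition.

How high is the barrier of this step?

Each number in a solvent rests on single points at the gas-phase geometries, in electronic energy at B3LYP-D3(BJ)/def2-SVP, and is set against the gas phase; the barrier is counted from the complex of the two partners; up to 0.5 kcal/mol counts as about the same. The calculation finds a barrier of 21.6 kcal/mol in the gas phase. Acetonitrile lowers the barrier by 3.2 kcal/mol in the conductor-like model and lowers it by 4.1 kcal/mol in SMD. Toluene lowers the barrier by 1.6 kcal/mol in the conductor-like model and lowers it by 2.1 kcal/mol in SMD. Of the two solvents in the conductor-like model, acetonitrile gives the lower barrier, by 1.6 kcal/mol.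

Charges are IAO charges. The labelled atoms are C3, the chlorine-bearing carbon of the ketene, C7, its central carbon, C4, the aldehyde carbon, and O5, the aldehyde oxygen; C3-C4 and C7-O5 are the new bonds, and C3-C7 and C4-O5 each drop to a single bond. At the transition state the labelled atoms bear about as much charge, signs aside, as at the reactant end of the path. Take 100 steps computed alike whose labelled atoms bear about as much charge, signs aside, at the transition state: acetonitrile in the conductor-like model lowers the barrier in 51 of them, leaves it about the same in 33 and raises it in 16; this step is among the 51 with the lower barrier; in SMD acetonitrile lowers this step's barrier.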